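`C[C:8](/[CH:2]=[CH:5]\[CH:7]=[CH:3]/[CH3:6])=[CH:4]\F`

Start with what sits around the atoms that react. C4 carries a fluorine and one hydrogen and is double-bonded to C8. C8 carries a methyl group and is joined to C2. At the other end of the chain, C6 is a methyl carbon on C3, and H6 is one of its three hydrogens. The step as drawn is `C[C:8](/[CH:2]=[CH:5]\[CH:7]=[CH:3]/[CH3:6])=[CH:4]\F>>C/[C:8](=[CH:2]/[CH:5]=[CH:7]\[CH:3]=[CH2:6])[CH2:4]F`.

Reading across the arrow, H6 leaves C6 and lands on C4: the H6-C4 bond forms and the H6-C6 bond breaks. The double bonds slide along the chain with it. C6-C3, C7-C5 and C2-C8 rise to double bonds, while C3-C7, C5-C2 and C8-C4 drop to single bonds. The product has a methylene end at C6 and a saturated carbon at C4 holding the fluorine.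

As drawn, from left to right, this step is a [1,7]-sigmatropic hydrogen shift.

The forecaster reasoned that the move would mean partly breaking a carbon-hydrogen bond and twisting the triene somewhat out of conjugation. It thought the methyl group and the fluorine would have only small effects on that cost. The forecaster expected the step to end uphill. It reasoned that losing the more substituted alkene and the fluorine on an unsaturated carbon would be only partly repaid by a planar conjugated product.

Now for the numbers. The level is ωB97M-V/def2-TZVP//B3LYP-D3(BJ)/def2-SVP in the gas phase and the energies are given in electronic energy, unless something else is named; a barrier is counted from the reactant at its lowest located minimum. The climb to the saddle point comes out as a 28.8 kcal/mol barrier in electronic energy above the reactant at its lowest located minimum at ωB97M-V/def2-TZVP//B3LYP-D3(BJ)/def2-SVP in the gas phase. The blind forecast of 26.0 kcal/mol for the barrier in electronic energy above the reactant at its lowest located minimum at ωB97M-V/def2-TZVP//B3LYP-D3(BJ)/def2-SVP in the gas phase came out 2.8 kcal/mol too low.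

Zero-point energy brings us to a 26.0 kcal/mol barrier in electronic energy with zero-point energy above the reactant at its lowest located minimum at ωB97M-V/def2-TZVP//B3LYP-D3(BJ)/def2-SVP in the gas phase. The next measure is the heat taken in on the way to the saddle point at constant pressure, with the vibrations of the molecule counted in. On that count the calculation shows a 25.1 kcal/mol barrier in enthalpy above the reactant at its lowest located minimum at ωB97M-V/def2-TZVP//B3LYP-D3(BJ)/def2-SVP in the gas phase. Free energy with harmonic modes gives a 27.8 kcal/mol barrier in free energy (harmonic, 1 atm) above the reactant at its lowest located minimum at ωB97M-V/def2-TZVP//B3LYP-D3(BJ)/def2-SVP in the gas phase. Treating the low modes after Grimme gives a 27.1 kcal/mol barrier in free energy (low modes after Grimme, 1 atm) above the reactant at its lowest located minimum at ωB97M-V/def2-TZVP//B3LYP-D3(BJ)/def2-SVP in the gas phase. Changing the standard state, the harmonic treatment gives a 27.8 kcal/mol barrier in free energy (harmonic, 1 M) above the reactant at its lowest located minimum at ωB97M-V/def2-TZVP//B3LYP-D3(BJ)/def2-SVP in the gas phase, and the Grimme treatment gives a 27.1 kcal/mol barrier in free energy (low modes after Grimme, 1 M) above the reactant at its lowest located minimum at ωB97M-V/def2-TZVP//B3LYP-D3(BJ)/def2-SVP in the gas phase.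

That leaves where the step leads. The path ends with a reaction energy in electronic energy between the minima at the two ends of the path at ωB97M-V/def2-TZVP//B3LYP-D3(BJ)/def2-SVP in the gas phase that comes to 3.2 kcal/mol. The same two minima also show a reaction energy in electronic energy between the minima at the two ends of the path at B3LYP-D3(BJ)/def2-SVP in the gas phase that comes to 3.5 kcal/mol. The two sides show a reaction energy in electronic energy between the separate, relaxed molecules of the two sides at ωB97M-V/def2-TZVP//B3LYP-D3(BJ)/def2-SVP in the gas phase that comes to 0.5 kcal/mol. The blind forecast of 3.0 kcal/mol for the reaction energy in electronic energy between the separate, relaxed molecules of the two sides at ωB97M-V/def2-TZVP//B3LYP-D3(BJ)/def2-SVP in the gas phase came out 2.5 kcal/mol too high.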